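In `CO/[CH:3]=[CH:9]/C.C[C:2](=[O:5])[O:10][OH:6]>>CO[C@H:3]1[C@H:9](C)[O:6]1.C[C:2]([OH:5])=[O:10]`, three bonds form, C9-O6, C3-O6 and H6-O5, and two break, O6-H6 and O6-O10. The alkene `C/[CH:9]=[CH:3]/OC` has its double bond between C3 and C9, with a methoxy group on C3 and a methyl group on C9, drawn on opposite sides of that bond. The peroxy acid `C[C:2](=[O:5])[O:10][OH:6]` is a chain: C2 carries a methyl group, is double-bonded to O5 and single-bonded to O10; O10 is bonded to O6, and O6 carries H6. O6 is the atom that changes neighbours. It starts with O10 and H6 bonded to it and ends with C3 and C9 bonded to it, so the oxygen atom of the new ring comes from the peroxy end of the acid. C9-C3 drops to a single bond, and C3, C9 and O6 close the three-membered ring of `CO[C@@H:3]1[O:6][C@H:9]1C`, in which the methoxy group stays on C3 and the methyl group stays on C9. H6 stays within the acid fragment: it is handed from O6 to O5, the oxygen that is double-bonded to C2 in the reactant. That hand-over changes the bonding at C2 as well. C2-O5 drops to a single bond, with O5 now carrying the former H6, and O10-C2 rises to a double bond. The second product, `C[C:2](=[O:10])[OH:5]`, is acetic acid, and its two oxygens have swapped roles: O10, once the link to O6, is the carbonyl oxygen, and O5, once the carbonyl oxygen, is the hydroxyl oxygen. The methyl group stays on C2 unchanged. Every one of these bond changes belongs to the one step drawn, and a single saddle point separates the complex of the two partners from the products.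

Each number in a solvent rests on single points at the gas-phase geometries, in electronic energy at B3LYP-D3(BJ)/def2-SVP, and is set against the gas phase; the barrier is counted from the complex of the two partners; up to 0.5 kcal/mol counts as about the same. The calculation gives a barrier of 14.3 kcal/mol in the gas phase. Acetonitrile lowers the barrier by 3.0 kcal/mol in the conductor-like model and lowers it by 1.9 kcal/mol in SMD. Toluene lowers the barrier by 1.6 kcal/mol in the conductor-like model and lowers it by 0.8 kcal/mol in SMD. Acetonitrile leaves the barrier 1.4 kcal/mol below where toluene leaves it, both in the conductor-like model. By charge is meant the IAO charge. The named atoms are, as drawn, C3 and C9 of the alkene and C2, O5, O10, O6 and H6 of the peroxy acid, and at them C9-O6, C3-O6 and H6-O5 form, O6-H6 and O6-O10 break, C9-C3 drops to a single bond, C2-O5 drops to a single bond and O10-C2 rises to a double bond. Signs aside, the named atoms bear 0.25 e more charge at the transition state than at the reactant end of the path. In every 100 steps computed alike whose named atoms bear over 0.10 e more charge, signs aside, at the transition state, acetonitrile in the conductor-like model lowers the barrier in 62, raises it in 17 and leaves it about the same in 21: this step belongs to the 62 with the lower barrier; in SMD acetonitrile lowers this step's barrier.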